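Notes to self on the addition of the diazo compound `COC(=O)[C:2](C#N)=[N+:8]=[N-:9]` to vinyl acetate `CC(=O)O[CH:4]=[CH2:3]`, giving `COC(=O)[C@@:2]1(C#N)[N:8]=[N:9][CH2:3][C@@H:4]1OC(C)=O`.

Start with what sits where. C2 is the diazo carbon. It carries a methyl ester group and a cyano group, and it is double-bonded to N8, which has the formal positive charge. N9 is the terminal nitrogen with the formal negative charge. In the alkene, C4 bears the acetoxy group through oxygen, and C3 is the unsubstituted methylene end. The product is a five-membered ring that holds C2, N8, N9, C3 and C4 in that sequence, with the ester and cyano groups still on C2 and the acetoxy group still on C4.

Now the bookkeeping on bonds. C2-C4 forms, joining the substituted carbon of the diazo compound to the substituted carbon of the alkene. N9-C3 forms, joining the terminal nitrogen to the methylene end. C2-N8 drops to a single bond, and C4-C3 drops to a single bond. The reacting atoms make a ring of five atoms at the transition state, and there the carbonyl group of the methyl ester is s-cis to the C2-N8 bond.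

Questions to carry along the path. How long are the two new bonds at each point I look at, and what are their bond orders? Where in the stretch of bond change does the transition state lie? Do the bonds change in one go or in separate phases? How high is the barrier?

Conventions, so I do not trip over them later: charges are IAO charges and bond orders are Wiberg bond orders in the IAO basis. Also, energies are given in electronic energy at B3LYP-D3(BJ)/def2-SVP in the gas phase, unless something else is named, and a barrier is counted from the complex of the two partners.

Walking from the reactant end, the thing to look at is the pair of contacts C2-C4 and N9-C3, with the energy alongside. In the calculation, at 24% of the stretch of the path in which the bonds change the electronic energy at B3LYP-D3(BJ)/def2-SVP in the gas phase is 20.2 kcal/mol above the complex of the two partners, with C2-C4 at 2.50 Å (bond order 0.13), N9-C3 at 2.23 Å (0.21).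

Next, where is the top? The computed path says that the transition state lies at 44% of the stretch of the path in which the bonds change. By a second yardstick, judged by how far the bond changes have come, the transition state is early. On the question of phases, along the path the bonds change in one stage.

For each new bond I also want its own midpoint marker. For the carbon-carbon contact, C2-C4 reaches half of its change at 58% of the stretch of the path in which the bonds change. For the nitrogen-carbon contact, N9-C3 reaches half of its change at 47% of that stretch.

Then the product side of the top, same two contacts, same energy scale: at 74% of the stretch of the path in which the bonds change the electronic energy at B3LYP-D3(BJ)/def2-SVP in the gas phase is 12.3 kcal/mol above the complex of the two partners, with C2-C4 at 1.99 Å (bond order 0.65), N9-C3 at 1.69 Å (0.84).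

That leaves the height of the top itself. The path's own level yields a 24.3 kcal/mol barrier in electronic energy above the complex of the two partners at B3LYP-D3(BJ)/def2-SVP in the gas phase. A single-point energy on the same geometries yields a 27.0 kcal/mol barrier in electronic energy above the complex of the two partners at ωB97M-V/def2-TZVP//B3LYP-D3(BJ)/def2-SVP in the gas phase.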